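`COC(=O)Oc1cn[c:1]([N:8]=[N+:7]=[N-:5])[n:6]c1`

Two groups sit on the six-membered ring of the reactant, a pyrimidine. The azide group is attached at C1 through N8, and the methyl carbonate group is attached at the ring carbon opposite C1. C1 stands between two ring nitrogens, and one of these is labelled N6. Along the azide chain, N8 is joined to N7, which carries the formal positive charge, and N7 is joined to the terminal N5, which carries the formal negative charge. The reaction as drawn is `COC(=O)Oc1cn[c:1]([N:8]=[N+:7]=[N-:5])[n:6]c1>>COC(=O)Oc1cn[c:1]2[n:8][n:7][n:5][n:6]2c1`.

The step drawn here, read from left to right, is an azide-tetrazole ring closure.

Reading across the arrow, one new bond is needed: N6-N5 forms, and a ring closes through C1, N8, N7, N5 and N6. The product as drawn has a five-membered ring fused to a six-membered ring, and the formal charges of the azide chain are gone. C1-N8 and N7-N5 stand on both sides of the arrow. The methyl carbonate group is untouched by the bonds that change.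

Several matters stay open. In how many stages do the bonds change? Where along the path does the transition state lie? How high is the barrier, how far has the new bond come at that point, and what energy separates the two ends of the path?

For all the energies that enter below, the level is B3LYP-D3(BJ)/def2-SVP in the gas phase and the energies are given in electronic energy, unless something else is named; a barrier is counted from the minimum at the reactant end of the path. Throughout, the bond orders are of Wiberg's kind, in the IAO basis.

For this molecule, along the path the bonds change in one stage. The search for the saddle point comes next. The transition state lies at 49% of the stretch of the path in which the bonds change, and judged by how far the bond changes have come, the transition state is early. Attention at that geometry belongs on the contact between the ring nitrogen N6 and the chain end N5. At 49% of the stretch of the path in which the bonds change the electronic energy at B3LYP-D3(BJ)/def2-SVP in the gas phase is 25.1 kcal/mol above the minimum at the reactant end of the path, with N6-N5 at 1.94 Å (bond order 0.48). The computed climb to this saddle point comes out as a barrier of 25.1 kcal/mol in electronic energy above the minimum at the reactant end of the path at B3LYP-D3(BJ)/def2-SVP in the gas phase, beside a barrier of 24.9 kcal/mol in electronic energy above the minimum at the reactant end of the path at ωB97M-V/def2-TZVP//B3LYP-D3(BJ)/def2-SVP in the gas phase.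

Where along the stretch does the new bond pass the midpoint of its change? N6-N5 is half changed at 59% of the stretch of the path in which the bonds change.

The next geometry to inspect lies toward the far limit of the stretch, with the same two nitrogens in view. At 97% of the stretch of the path in which the bonds change the electronic energy at B3LYP-D3(BJ)/def2-SVP in the gas phase is 10.9 kcal/mol above the minimum at the reactant end of the path, with N6-N5 at 1.43 Å (bond order 1.11). At 97% of that stretch the path is not yet at its end: the energy there lies 4.8 kcal/mol above the minimum at the product end of the path. The calculation gives a reaction energy of 6.1 kcal/mol in electronic energy between the minima at the two ends of the path at B3LYP-D3(BJ)/def2-SVP in the gas phase.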